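The cyano member is drawn as `C/[N+:4]([CH2-:5])=[CH:7]/C#N.C/[CH:6]=[CH:3]/C#N>>C[N:4]1[CH2:5][C@H:6](C)[C@@H:3](C#N)[C@H:7]1C#N`, and the nitro member as `C/[N+:4]([CH2-:5])=[CH:7]/C#N.C/[CH:6]=[CH:3]/[N+](=O)[O-]>>C[N:4]1[CH2:5][C@@H:6](C)[C@H:3]([N+](=O)[O-])[C@@H:7]1C#N`. The pair shown is made of two reactions of a single class: from left to right as drawn, a 1,3-dipolar cycloaddition of an azomethine ylide to an alkene each time.

Both left-hand sides hold the same ylide, `C/[N+:4]([CH2-:5])=[CH:7]/C#N`: a methyl group on N4, the methylene end C5, and C7 with its own cyano group. N4 carries the formal positive charge and C5 the formal negative one. Its partner in each reaction is an alkene, C3 double-bonded to C6, with a methyl group on C6. The right-hand side of each reaction is one neutral molecule. That molecule is a five-membered ring of one nitrogen and four carbons. Two bonds are new there: C7-C3 forms, and C5-C6 forms. C3-C6 drops to a single bond, and the double bond at N4 is gone, along with both formal charges. The one change of group is on C3. In the cyano member, `C/[CH:6]=[CH:3]/C#N`, C3 bears a cyano group; in the nitro member, `C/[CH:6]=[CH:3]/[N+](=O)[O-]`, it bears a nitro group. That group sits directly on an atom whose bonds change, on both sides of the arrow: on the left at one end of the alkene, on the right on a ring carbon bonded to C6 and C7, with the cyano group of C7 on the neighbouring ring atom.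

A difference of 1.0 kcal/mol or less is too close to call; above that, the lower reaction energy is the more negative or less positive one; the structures of reactants and products were optimised once, at B3LYP-D3(BJ)/def2-SVP, and both levels use them; the reaction energies compared are electronic ones, for the gas phase; a reaction energy is, for both members, the difference between the separate, relaxed molecules of the two sides, left-hand side subtracted from right-hand side. The cyano member has a reaction energy of -51.7 kcal/mol at B3LYP-D3(BJ)/def2-SVP, the nitro member one of -54.4 kcal/mol; the two differ by 2.7 kcal/mol, with the nitro member the lower. The reaction energies at ωB97M-V/def2-TZVP are -59.3 kcal/mol (the cyano member) and -60.9 kcal/mol (the nitro member); the two differ by 1.6 kcal/mol, with the nitro member the lower. Subtracting the cyano member's reaction energy from the nitro member's gives the energy of a formal exchange: the nitro member's reaction forwards, the cyano member's backwards. The step from B3LYP-D3(BJ)/def2-SVP to ωB97M-V/def2-TZVP changes the reaction energy of the cyano member by -7.6 kcal/mol and that of the nitro member by -6.5 kcal/mol; that takes the difference from -2.7 kcal/mol to -1.6 kcal/mol: a change of 1.1 kcal/mol. In this class, where 381 pairs of 354 reactions are counted, a reaction energy shifts by 6.8 kcal/mol in the median, a difference by 0.6 kcal/mol (sizes only); eight in ten differences change by 1.3 kcal/mol at most; a lower member is named at B3LYP-D3(BJ)/def2-SVP in 298 pairs; at ωB97M-V/def2-TZVP that member stays lower in 265, gives way in 1, and the call is too close in 32; this pair was itself counted. In the case of one more pair from this class, the difference at B3LYP-D3(BJ)/def2-SVP is kept as the estimate at ωB97M-V/def2-TZVP, with 1.3 kcal/mol either way covering eight cases out of ten; of the 298 ranked pairs the ranking survives in 265; for a single reaction energy the median shift is 6.8 kcal/mol, two times the difference's 0.6 kcal/mol or more; what is measured is the change of level, not the error of either level. This pair's own difference changes by 1.1 kcal/mol between the two settings, within the rule's 1.3 kcal/mol; the ranking is the same both times: the nitro member lies lower at B3LYP-D3(BJ)/def2-SVP and at ωB97M-V/def2-TZVP.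

How often such an estimate holds was counted on some computed cases of the class; for further cases it may hold less often.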